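Case A is `CCCCOC(=O)Cn1n[n:2][c:3](-[c:4]2[c:5]([Cl:6])cc(Cl)c[cH:7]2)[c:1]1-c1ccc(Cl)cc1Cl`. From the butyl end of this structure, an ester group leads through a methylene group to a nitrogen of a triazole ring, and the ring continues over N2 to C3, where the bond C3-C4 carries a dichlorophenyl ring with a further chlorine opposite C4. The source of structures and energies is the neural network potential OrbMol v2. Of the four atoms beside the axis of case A, C1 bears an aryl ring, N2 is bare, C5 bears a chlorine and C7 bears a hydrogen. The step, each time, is a biaryl-type turn through the plane. Going through the plane brings C5 of case A past N2 and C7 past C1. The angle between the two ring planes of case A moves from about 85° through 5° at the top of the barrier to about 60°.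

Case B is `Oc1cc(-c2nnc(/C=[CH:10]/[c:14]3nn[c:9](-[c:11]4ccc(F)cc4)[n:12]3-[c:16]3[cH:8]ccc[c:15]3Cl)o2)ccn1`. From the hydroxypyridine end, an oxadiazole ring and an alkene bridge lead through C10 to C14 of a triazole ring, and the bond N12-C16 joins that ring to a chlorophenyl ring. The ring on C9 is a fluorophenyl ring, with its fluorine opposite C11. Of the four atoms beside the axis of case B, C9 bears an aryl ring, C14 bears an alkene or imine carbon, C8 bears a hydrogen and C15 bears a chlorine. Going through the plane brings C14 of case B past C8 and C9 past C15. The angle between the two ring planes of case B moves from about 70° through 10° at the top of the barrier to about 70°. C10-C14 of case B turns as well on the way. The group joined through C9-C11 of case B turns as well.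

Case C is `O=C1NCCN1CCNc1nc[cH:20][c:24](-[c:22]2[nH]c(C3CC3)[n:19][c:25]2-[c:23]2[cH:18]c(Cl)cc[c:26]2Cl)n1`. From the cyclic urea end, an ethyl linker and an amine nitrogen lead to a pyrimidine ring, whose C24 is bonded to C22 of an imidazole ring bearing a cyclopropyl group. The neighbouring C25 carries a dichlorophenyl ring through C25-C23, with a further chlorine opposite C26. Around C25-C23 of case C, C26 bears a chlorine, C18 bears a hydrogen, C22 bears an aryl ring and N19 is bare. At the top of the barrier C22 of case C faces C18 and N19 faces C26. The twist about C25-C23 of case C moves from about 65° through 16° at the top of the barrier to about 75°. A turn about C24-C22 of case C comes with the motion.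

How do the barriers rank across this series? Counting starts at the first minimum, in gas-phase electronic energy. The first profile crosses a saddle point 5.3 kcal/mol above the start for case A. Where C5 of case A passes N2, the nearest approach is Cl6···N2 at 2.92 Å. The step of case A ends 1.7 kcal/mol above its start. The next profile climbs to a saddle point 12.6 kcal/mol above the start for case C. Where C22 of case C passes C18, the nearest approach is H20···H18 at 2.05 Å. The end of case C lies at 0.8 kcal/mol against the start, which counts as level. The last profile reaches a saddle point 29.3 kcal/mol above the start for case B. A single starting conformer stands behind each barrier. Where C14 of case B passes C8, H10···H8 closes to 2.05 Å at the top of the barrier. The barriers rise in the order case A, case C, case B. The end of case B lies at 0.0 kcal/mol against the start, which counts as level. The potential imitates ωB97M-V in def2-TZVPD. Case B turns on a bond from a ring nitrogen, whereas case A and case C turn on bonds between ring carbons. These are different molecules, so a gap in barrier need not come from the axis alone. The remote ends, a butyl ester, a hydroxypyridine and a cyclic urea, also set the three drawings apart. Each molecule has a single located saddle point here, and others may exist.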